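The groups at the reacting atoms can be read from the reaction as drawn, `C/[CH:6]=[CH:9]/[CH:3]=[CH:7]/CO.FC(F)(F)[CH:5]=[O:4]>>C[C@@H:6]1[CH:9]=[CH:3][C@H:7](CO)[O:4][C@H:5]1C(F)(F)F`: a methyl group on C6, a hydroxymethyl group on C7 and a trifluoromethyl group on C5. As drawn, from left to right, this step is a hetero-Diels-Alder reaction of a diene with a heterodienophile.

The diene is `C/[CH:6]=[CH:9]/[CH:3]=[CH:7]/CO`, a primary alcohol whose reacting chain runs C6, C9, C3, C7. Its two double bonds, C6-C9 and C3-C7, are both drawn trans. C9 and C3 each bear one hydrogen and no other group, and each end of the chain, C6 and C7, bears one hydrogen and its one substituent. The hydroxyl group stands on the methylene carbon attached to C7, and none of its bonds changes. The heterodienophile is `FC(F)(F)[CH:5]=[O:4]`, an aldehyde: C5 bears one hydrogen and the trifluoromethyl group and is double-bonded to O4, which bears nothing else.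

Two bonds form. C6-C5 joins the methyl-bearing end of the diene to the aldehyde carbon, and C7-O4 joins the hydroxymethyl-bearing end to the aldehyde oxygen. C9-C3, drawn single in the diene, rises to a double bond. C6-C9 drops to a single bond, as does C3-C7, and C5-O4 also drops to a single bond. The transition state is exo, and in it the reacting atoms form a ring of six atoms.

The product `C[C@@H:6]1[CH:9]=[CH:3][C@H:7](CO)[O:4][C@H:5]1C(F)(F)F` has a new ring of six atoms, five carbons and O4, with C9-C3 as its double bond. O4 is now an ether oxygen between C5 and C7, the methyl and trifluoromethyl groups stand on the neighbouring ring carbons C6 and C5, and C5, C6 and C7 are drawn as three stereocentres.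

Electronic energies in the gas phase, barriers from the separated molecules; both levels on geometries from B3LYP-D3(BJ)/def2-SVP. +6.0 kcal/mol: by so much this step's barrier moves from B3LYP-D3(BJ)/def2-SVP, 7.3 kcal/mol, to B3LYP-D3(BJ)/def2-TZVP, 13.3 kcal/mol. The 638 steps of its class computed alike show +3.9 kcal/mol in the median for that change, eight of ten between +3.0 kcal/mol and +4.9 kcal/mol: this step lies over the upper end of that span. What to allow for on a next step of this class computed alike: 1.0 kcal/mol around the barrier at B3LYP-D3(BJ)/def2-SVP with the class's median added, as in eight of ten or more of these steps. This step's own sum, 11.2 kcal/mol, misses its barrier at B3LYP-D3(BJ)/def2-TZVP by 2.1 kcal/mol: more than the allowance.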